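On seeing `O(CCOc1ccc(cc1)Cl)[c:4]1cc2c(OCCO2)[cH:5][cH:9]1.[CH3:6]>>Clc1ccc(OCCO[C:4]2[C@H:9]([CH:5]=C3OCCOC3=C2)[CH3:6])cc1`, the forecaster thought that the ring would give up its aromatic character while a new carbon-carbon sigma bond would repay the cost. In kind, the step is an attack of a small carbon radical on a carbon of a six-membered aromatic ring. The substrate carries on C4 the oxygen of a two-carbon chain, and that chain ends in a second oxygen on a chlorophenyl ring. The ring of C4 is also fused to a six-membered ring holding two oxygens. C9 carries a hydrogen and lies between C4 and C5, and the methyl carbon is C6. As drawn, C9-C6 forms, and C4-C9 and C9-C5 each drop to a single bond.

The forecaster reasoned that the step would be moderately exothermic, so the transition state should come early. It reasoned that the alkoxy group on C4 and the oxygen para to C9 would stabilise the developing radical through their lone pairs. The forecaster judged the methyl radical to be nearly neutral in polarity, and it expected only weak polar effects. It argued that the chain on C4 would add only a little pressure next to C9, since the incoming methyl would be small. Weak dispersion attraction between radical and substrate should also lower the electronic energy of the transition state slightly. The forecaster reasoned from plain benzene and expected this activated ring to need somewhat less energy. It expected C9-C6 to be long at the transition state, as in an early radical addition to an arene.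

The neural network potential OrbMol v2 supplied both energies and geometries. Barriers count from the separate molecules, in gas-phase electronic energy. The computed ring bonds flanking C9 appear as C4-C9 measuring 1.39 Å at the reactant end and C9-C5 measuring 1.39 Å at the path's start. The new bond appears as C9-C6 measuring 2.20 Å at the transition state. The guess of 2.28 Å for C9-C6 turned out 0.08 Å too long. The two ring bonds show C4-C9 measuring 1.42 Å in the transition state and C9-C5 measuring 1.41 Å at the saddle point. The final geometry has C9-C6 measuring 1.54 Å at the path's end, C4-C9 measuring 1.50 Å in the path's last minimum and C9-C5 measuring 1.50 Å at the product end. For the energetics of the step, the calculation places a reaction energy of -19.9 kcal/mol between the separated, relaxed molecules of both sides. The climb comes out as a barrier of 8.2 kcal/mol. The blind guess of 7.5 kcal/mol for the barrier lay 0.7 kcal/mol too low. The barrier is that of a single initial conformer. The potential imitates ωB97M-V with def2-TZVPD. To agree with DFT on steps of this kind, the energy of the separated reactants was raised by four tenths of a kcal/mol.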